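In the diene `C/[CH:4]=[CH:2]/[CH:5]=[CH2:3]` a methyl group sits on the terminal carbon C4, while the other terminus, C3, is an unsubstituted methylene end. The inner carbons C2 and C5 carry only hydrogen. In the aldehyde `COC(=O)OC[CH:7]=[O:8]` the carbonyl carbon C7 bears a methylene group, and this side chain ends in a methyl carbonate group. The carbonyl oxygen O8 carries no substituent.

The diene termini can meet the carbonyl group in two ways, and two bonds form in each. The ortho pairing forms C4-C7 and C3-O8, as drawn for the exo ortho path: `C/[CH:4]=[CH:2]/[CH:5]=[CH2:3].COC(=O)OC[CH:7]=[O:8]>>COC(=O)OC[C@H:7]1[C@H:4](C)[CH:2]=[CH:5][CH2:3][O:8]1`. The meta pairing forms C3-C7 and C4-O8, as drawn for the exo meta path: `C/[CH:4]=[CH:2]/[CH:5]=[CH2:3].COC(=O)OC[CH:7]=[O:8]>>COC(=O)OC[C@H:7]1[CH2:3][CH:5]=[CH:2][C@H:4](C)[O:8]1`. On all four paths C2-C5 rises to a double bond, C4-C2 drops to a single bond, C5-C3 drops to a single bond and C7-O8 drops to a single bond. At each transition state the reacting atoms form a ring of six atoms.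

Each pairing has an exo and an endo path, and the two products of a pairing differ in the configuration drawn at C7. The ortho products are `COC(=O)OC[C@@H:7]1[O:8][CH2:3][CH:5]=[CH:2][C@H:4]1C` for exo and `COC(=O)OC[C@H:7]1[O:8][CH2:3][CH:5]=[CH:2][C@H:4]1C` for endo. The meta products are `COC(=O)OC[C@H:7]1[CH2:3][CH:5]=[CH:2][C@H:4](C)[O:8]1` for exo and `COC(=O)OC[C@@H:7]1[CH2:3][CH:5]=[CH:2][C@H:4](C)[O:8]1` for endo. Every product is a six-membered ring containing one oxygen. In the ortho products C4 and C7 are direct neighbours, whereas in the meta products both of these carbons are bonded to O8.

The forecaster reasoned that the methyl group on C4 would push the largest frontier coefficient of the diene onto C3. It reasoned that C7 would be the electrophilic atom of the aldehyde. The forecaster judged that pairing C3 with C7 would be electronically matched and would also bring C4 to the small oxygen O8. The forecaster expected that the ortho paths would force the methyl group and the side chain onto neighbouring ring carbons, so both meta paths should lie below both ortho paths. The forecaster judged that the endo meta path would lie just below the exo meta path, since the side chain and the diene could pack compactly in the endo arrangement. The forecaster expected that the exo ortho path would lie below the endo ortho path, since the endo arrangement would bring the side chain too close to the methyl group on C4.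

Energies are given in electronic energy at ωB97M-V/def2-TZVP//B3LYP-D3(BJ)/def2-SVP in the gas phase and a barrier is counted from the separated molecules, unless something else is named. The blind forecast that the barriers would rise in the order the endo meta path, the exo meta path, the exo ortho path and the endo ortho path does not hold: in rising order of the barrier in electronic energy above the separated molecules at ωB97M-V/def2-TZVP//B3LYP-D3(BJ)/def2-SVP in the gas phase: the endo meta path, 19.4 kcal/mol; the exo meta path, 20.8 kcal/mol; the endo ortho path, 23.5 kcal/mol; the exo ortho path, 25.9 kcal/mol.

The next question concerns the four saddle points. The bond orders are of Wiberg's kind, in the IAO basis, at B3LYP-D3(BJ)/def2-SVP. The ortho paths come first. C4-C7 has covered 46% of the way to its product bond order at the transition state of the exo ortho path, and C3-O8 has covered 38% of the way to its product bond order. C4-C7 has covered 47% of the way to its product bond order at the transition state of the endo ortho path, and C3-O8 has covered 39% of the way to its product bond order. The meta paths form the other pair of bonds. C3-C7 has covered 49% of the way to its product bond order at the transition state of the exo meta path, and C4-O8 has covered 33% of the way to its product bond order. C3-C7 has covered 49% of the way to its product bond order at the transition state of the endo meta path, and C4-O8 has covered 32% of the way to its product bond order.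

Within the meta pairing, the endo meta path is favoured over the exo meta path, of the paths computed, and the barrier in electronic energy above the separated molecules at ωB97M-V/def2-TZVP//B3LYP-D3(BJ)/def2-SVP in the gas phase of the exo meta path lies 1.4 kcal/mol above that of the endo meta path. Between the two endo paths, the barrier in electronic energy above the separated molecules at ωB97M-V/def2-TZVP//B3LYP-D3(BJ)/def2-SVP in the gas phase of the endo ortho path lies 4.1 kcal/mol above that of the endo meta path. The whole series covers a range of 6.5 kcal/mol between the lowest and the highest value of the barrier in electronic energy above the separated molecules at ωB97M-V/def2-TZVP//B3LYP-D3(BJ)/def2-SVP in the gas phase in the series.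

What sets the four transition states apart? One measure is synchronicity: in rising order of the synchronicity at the transition state: the endo meta path, 0.79, and the exo meta path, 0.80, about the same; the endo ortho path, 0.91, and the exo ortho path, 0.91, about the same. At the transition state of the endo meta path, C3-C7 is further along than C4-O8. On position along the path, the transition state is central in all four paths.

Each path also has a barrier at the level of its geometry. The calculation then gives a 19.0 kcal/mol barrier in electronic energy above the separated molecules at B3LYP-D3(BJ)/def2-SVP in the gas phase on the exo ortho path and a 17.8 kcal/mol barrier in electronic energy above the separated molecules at B3LYP-D3(BJ)/def2-SVP in the gas phase on the endo ortho path. The meta pairing comes to a 14.2 kcal/mol barrier in electronic energy above the separated molecules at B3LYP-D3(BJ)/def2-SVP in the gas phase on the exo meta path and a 13.8 kcal/mol barrier in electronic energy above the separated molecules at B3LYP-D3(BJ)/def2-SVP in the gas phase on the endo meta path.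

The four products bring the last comparison. In rising order of the reaction energy in electronic energy between the separate, relaxed molecules of the two sides at ωB97M-V/def2-TZVP//B3LYP-D3(BJ)/def2-SVP in the gas phase: the endo meta path, -30.4 kcal/mol; the exo meta path, -29.3 kcal/mol; the endo ortho path, -27.7 kcal/mol, and the exo ortho path, -27.0 kcal/mol, about the same. Does the reaction energy go along with the barrier here? Among the four paths, in every pair that differs in both, the lower barrier in electronic energy above the separated molecules at ωB97M-V/def2-TZVP//B3LYP-D3(BJ)/def2-SVP in the gas phase goes with the lower reaction energy between the separate, relaxed molecules of the two sides; in one further pair the barrier differs though the reaction energy does not.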